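In `Brc1ccc([C:3]2=[CH:2][C@H:4]([SiH3:9])[CH:1]=[CH:7]2)cc1>>Brc1ccc([C:3]2=[CH:7][C@@H:1]([SiH3:9])[CH:4]=[CH:2]2)cc1` the bond to be made is Si9-C1 and the bond to be broken is Si9-C4. The step drawn here, read from left to right, is a [1,5]-sigmatropic shift of a silyl group around a cyclopentadiene ring.

The reactant is a cyclopentadiene, a ring of five carbons carrying two substituents. Going round the ring from its saturated carbon, the atoms run C4, C2, C3, C7, C1 and back to C4. C4 bears the silyl group, through Si9, and one hydrogen. C3 bears a para-bromophenyl group and no hydrogen, while C2, C7 and C1 bear one hydrogen each. In the reactant C3-C2 and C1-C7 are the two double bonds of the ring, and C4-C2 and C7-C3 are single bonds. C1 is bonded directly to C4, and the silyl group passes between these two neighbouring ring carbons, with its three hydrogens on silicon as drawn on both sides. The bonds of the bromophenyl group are also the same on both sides.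

The ring bonds change with the silyl group. C1-C7 drops to a single bond and C3-C2 drops to a single bond. C4-C2 rises to a double bond and C7-C3 rises to a double bond. In the product C1 is the saturated ring carbon, bearing the silyl group and one hydrogen, and C4 now bears one hydrogen alone. The bromophenyl carbon C3 is now separated from the silyl-bearing carbon by C7, where the reactant has C2. The two drawn molecules are mirror images of each other.

Both barriers are electronic energies in the gas phase, counted from the reactant at its lowest located minimum, on geometries from B3LYP-D3(BJ)/def2-SVP. This step's barrier reads 11.7 kcal/mol at M06-2X/def2-TZVP and 12.8 kcal/mol at ωB97M-V/def2-TZVP, a move by +1.1 kcal/mol. Its class, 212 steps computed alike, has a median of +1.0 kcal/mol for that change, with eight of ten from +0.7 kcal/mol to +1.1 kcal/mol: this step lies at the upper edge of that span. In eight of ten or more of these steps the class's median, added to the barrier at M06-2X/def2-TZVP, gave the barrier at ωB97M-V/def2-TZVP to within 0.3 kcal/mol: on a next step of the class computed alike allow for that much. On this step itself 11.7 kcal/mol with the median added gives 12.7 kcal/mol, 0.1 kcal/mol from the 12.8 kcal/mol at ωB97M-V/def2-TZVP: within that allowance.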